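In `C[SiH:2](C)[CH2:5][C:4](c1ccccc1F)=[O:6]>>C[SiH:2](C)[O:6][C:4](c1ccccc1F)=[CH2:5]` the bond to be made is Si2-O6 and the bond to be broken is Si2-C5. The step drawn here, read from left to right, is a 1,3-shift of a silyl group from carbon to oxygen. The reactant `C[SiH:2](C)[CH2:5][C:4](=[O:6])c1ccccc1F` is a ketone with a dimethylsilyl group on the carbon next to the carbonyl group. Its carbonyl carbon C4 is double-bonded to the oxygen O6 and carries two further substituents: a fluorophenyl group and the methylene carbon C5. The aryl group is a benzene ring with one fluorine, placed on the ring carbon adjacent to the one attached to the carbonyl carbon. C5 bears two hydrogens and is singly bonded to both C4 and the silicon atom Si2. Si2 has four substituents: two methyl groups, one hydrogen and C5. O6 is bonded to C4 alone in the reactant. Neither drawn structure carries a formal charge, and the benzene ring is the one ring on either side of the reaction. The two methyl groups, the hydrogen on Si2 and the fluorophenyl group stand unchanged in both structures. The remaining changes lie along the three-atom chain of C5, C4 and O6: C5-C4 rises to a double bond, and C4-O6 drops to a single bond. The product `[CH2:5]=[C:4]([O:6][SiH:2](C)C)c1ccccc1F` is a silyl enol ether, in which O6 is bonded to both C4 and Si2, and C5 is now a terminal methylene end of the new carbon-carbon double bond. Counted from the reactant at its lowest located minimum; in this class one molecule passes through the saddle point; all at B3LYP-D3(BJ)/def2-SVP in the gas phase, the geometries and harmonic frequencies too. Added here is the change in zero-point energy, the energy that a molecule's vibrations keep even at absolute zero. This reaction's barrier: 33.1 kcal/mol in electronic energy, 31.9 kcal/mol with zero-point energy; the correction is -1.2 kcal/mol. In the 135 reactions counted for this class the median correction is -1.0 kcal/mol, four in five from -1.2 kcal/mol to -0.8 kcal/mol. A margin of 0.2 kcal/mol around the electronic barrier less 1.0 kcal/mol took in at least four in five of these reactions: keep it for a further reaction. Here: 33.1 kcal/mol less 1.0 kcal/mol leaves 32.1 kcal/mol, against 31.9 kcal/mol computed: 0.2 kcal/mol apart, inside the margin.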